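Groups on or next to the reacting atoms, as drawn. `[O:6]=[C:2]=CF` has one fluorine and one hydrogen on the carbon next to C2, and C2 itself is doubly bonded on both sides, to that carbon and to O6. `O=[C:8]=[CH:3]C(F)(F)F` has one hydrogen and a trifluoromethyl group on C3, and C3 is doubly bonded to C8, whose other double bond goes to an unlabelled oxygen. The whole step: `FC=[C:2]=[O:6].O=[C:8]=[CH:3]C(F)(F)F>>O=[C:8]1[O:6]/[C:2](=C/F)[C@@H:3]1C(F)(F)F`. As drawn, from left to right, this step is a [2+2] cycloaddition of two ketenes to a 4-alkylidene beta-lactone (the diketene type).

Two bonds form between the molecules. C3-C2 forms between the carbon bearing the trifluoromethyl group and the central carbon of the monofluoro ketene. C8-O6 forms between the central carbon of the trifluoromethyl ketene and the oxygen of the monofluoro ketene. Two double bonds change as well: C2-O6 drops to a single bond, and C3-C8 drops to a single bond. The carbon-carbon double bond on the fluorine side stays double as drawn, and so does the carbon-oxygen double bond at C8. Each molecule brings two atoms to the new ring: C2 and O6 from one, C3 and C8 from the other. The product holds a four-membered ring of three carbons and one oxygen. C3 now bears its hydrogen, the trifluoromethyl group, C2 and C8, and it is a stereocentre as drawn. C2 bears O6, C3 and the double bond to the fluorine-bearing carbon outside the ring. C8 bears O6, C3 and its unlabelled oxygen.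

The geometries come from B3LYP-D3(BJ)/def2-SVP; the barriers, electronic energies in the gas phase, count from the separated molecules. This step's barrier reads 15.1 kcal/mol at B3LYP-D3(BJ)/def2-SVP and 18.8 kcal/mol at B3LYP-D3(BJ)/def2-TZVP, a move by +3.7 kcal/mol. Among the 266 steps of its class computed alike the median move is +2.5 kcal/mol; between +1.2 kcal/mol and +3.4 kcal/mol lie eight of ten: this step lies over the upper end of that span. Add the class's median to a barrier at B3LYP-D3(BJ)/def2-SVP: in eight of ten or more of these steps the sum lay within 1.3 kcal/mol of the barrier at B3LYP-D3(BJ)/def2-TZVP; on a next step of the class allow for as much. On this step itself 15.1 kcal/mol with the median added gives 17.6 kcal/mol, 1.2 kcal/mol from the 18.8 kcal/mol at B3LYP-D3(BJ)/def2-TZVP: within that allowance.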